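`C/[N+:7]([O-:2])=[CH:1]/c1ccc(F)cc1.CC(=O)[C:4]#[CH:5]`

Two new bonds have to be made: C1-C5 forms and O2-C4 forms. In the same step C1-N7 drops to a single bond and C5-C4 drops to a double bond, and no bond is drawn as breaking. The atoms involved come from two molecules. One of them, `C/[N+:7]([O-:2])=[CH:1]/c1ccc(F)cc1`, is an open-chain compound whose nitrogen, N7, bears a formal positive charge and three substituents: a methyl group, the oxygen O2 with a formal negative charge, and the carbon C1, drawn with a double link to N7. C1 carries one hydrogen and a para-fluorophenyl group. The other molecule, `CC(=O)[C:4]#[CH:5]`, is a small methyl ketone with a terminal triple bond: C5 carries one hydrogen, and C4 carries an acetyl group, whose carbonyl carbon stands directly next to C4.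

The product, `CC(=O)[C:4]1=[CH:5][C@@H:1](c2ccc(F)cc2)[N:7](C)[O:2]1`, is a neutral five-membered ring of one oxygen, one nitrogen and three carbons, with one carbon-carbon double bond in the ring. Read round the ring, the atoms run O2, C4, C5, C1, N7 and back to O2. N7 and O2 stay neighbours, as in the reactant, and N7 keeps its methyl group; the formal charges drawn on these two atoms are absent from the product. The acetyl group ends up on C4, which is a carbon of the ring double bond and the neighbour of O2. C5, the other carbon of that double bond, keeps its hydrogen. The para-fluorophenyl group stays on C1, now a saturated ring carbon between C5 and N7 that still bears its hydrogen. C1 is the one stereocentre of the product, drawn with a defined configuration.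

34 reactions that we have computed ourselves make up a card of this reaction's class: each, as drawn, a 1,3-dipolar cycloaddition of a nitrone to an alkyne, each with a path that joins its two ends; all of them are computed here along the path that bonds the substituted carbon of the alkyne to the oxygen end of the dipole, and vary in the group on the nitrone's carbon and in the group on the triple bond. Energies are electronic energies at ωB97M-V/def2-TZVP//B3LYP-D3(BJ)/def2-SVP in the gas phase; a barrier counts from the separated molecules. Eight of ten barriers of the card lie between 8.3 kcal/mol and 14.9 kcal/mol; the median is 10.7 kcal/mol. With each member left out in turn, the median of the others misses its barrier by 1.8 kcal/mol on the mean and comes within two kcal/mol for 65% of them. Made without this reaction, the estimate is 10.7 kcal/mol. The calculation gives a barrier of 11.4 kcal/mol. Against the card's middle eight tenths this barrier lies inside the span. At 0.7 kcal/mol too low, the estimate's miss is smaller than the card's mean error of 1.8 kcal/mol. At the saddle point, for C1-C5 the card's middle eight tenths run from 2.05 Å to 2.23 Å, the card's estimate is 2.17 Å, the calculated length 2.05 Å; for O2-C4 the card's middle eight tenths run from 2.03 Å to 2.27 Å, the card's estimate is 2.11 Å, the calculated length 2.21 Å. Judged by how far the bond changes have come, the transition state is early.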